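The propyl member: `CCC[C:3]1=[CH:6][C@@H:2](C)[S:7](=O)(=O)[CH2:4]1>>CCC[C:3](/[CH:6]=[CH:2]/C)=[CH2:4].O=[S:7]=O`

The cyclobutyl member: `C[C@H:2]1[CH:6]=[C:3](C2CCC2)[CH2:4][S:7]1(=O)=O>>C/[CH:2]=[CH:6]/[C:3](C1CCC1)=[CH2:4].O=[S:7]=O`

As drawn, from left to right, either reaction is a cheletropic loss of sulfur dioxide from a 3-sulfolene to a diene.

Both members start from the same five-membered ring, with a sulfur atom carrying two doubly bonded oxygens as part of it. Going round the ring from that sulfur, S7, one meets C2, which bears a methyl group and a hydrogen, then C6, then C3, then the methylene carbon C4, which is bonded to S7. The ring double bond lies between C3 and C6. The same bonds change in the propyl member and the cyclobutyl member. C2-S7 breaks and C4-S7 breaks, and the sulfur leaves with its two oxygens; no new bond to another atom forms. C3-C4 rises to a double bond, C2-C6 rises to a double bond, and C6-C3 drops to a single bond. The one group that is changed sits on C3. In the propyl member it is a straight chain of three carbons; in the cyclobutyl member it is a four-membered carbon ring joined through one of its ring carbons. C3 has no bond to S7: it is next to C4, which has one. The products are sulfur dioxide and an open-chain diene, with C4 as its methylene end, the varied group still on C3, and the methyl group on C2.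

Two barriers that lie 1.0 kcal/mol or less apart count as too close to call; the kind of energy and the medium stay the same throughout: electronic energy, in the gas phase; for either member a barrier is the height above the reactant at its lowest located minimum; no structure is optimised anew for either level: the geometries are those of B3LYP-D3(BJ)/def2-SVP.

The propyl member's barrier stands at 19.5 kcal/mol and the cyclobutyl member's at 19.7 kcal/mol at B3LYP-D3(BJ)/def2-SVP, a gap of 0.2 kcal/mol: too close to call.

At B3LYP-D3(BJ)/def2-TZVP one finds a barrier of 23.7 kcal/mol for the propyl member and of 25.0 kcal/mol for the cyclobutyl member; the gap is 1.3 kcal/mol, and the lower barrier is the propyl member's.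

With the change of level the propyl member's barrier moves by +4.2 kcal/mol and the cyclobutyl member's by +5.3 kcal/mol: the gap (the cyclobutyl member's barrier less the propyl member's) goes from +0.2 kcal/mol to +1.3 kcal/mol and so moves by 1.1 kcal/mol.

For the 397 pairs counted in this class, which 293 reactions make up, the sizes of the moves have these medians: 5.1 kcal/mol for a barrier, 0.5 kcal/mol for a gap; for eight of ten gaps the move is 1.2 kcal/mol or less; 225 of the pairs have a gap that is called at B3LYP-D3(BJ)/def2-SVP: at B3LYP-D3(BJ)/def2-TZVP the order is kept in 183 of these, turned round in none and too close to call in 42; the count holds this pair too.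

Where a further pair of the class comes in, carry the gap over from B3LYP-D3(BJ)/def2-SVP to B3LYP-D3(BJ)/def2-TZVP unchanged and allow 1.2 kcal/mol, which covers eight cases of ten; against a gap's 0.5 kcal/mol, a barrier's own median move is 5.1 kcal/mol: twice as much or more; these numbers are on the change of level alone, not on how true either level is.

This pair's own move of the gap, 1.1 kcal/mol, lies within the 1.2 kcal/mol of eight in ten; too close to call at B3LYP-D3(BJ)/def2-SVP, the pair's order is called at B3LYP-D3(BJ)/def2-TZVP: the propyl member has the lower barrier.

How often such an estimate holds was counted on some computed cases of the class; for further cases it may hold less often.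

On the same geometries the more reliable ωB97M-V/def2-TZVP gives barriers of 33.3 kcal/mol for the propyl member and 34.5 kcal/mol for the cyclobutyl member.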